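Only one group differs between the two alkynes. The tert-butyl member starts from `C#CCC(C)(C)C`, the dimethoxymethyl member from `C#CCC(OC)OC`, and both meet the same partner, `C=[N+]([CH2-])C`. Drawn with its labels, the tert-butyl reaction is `C[N+:8](=[CH2:5])[CH2-:1].CC(C)(C)C[C:4]#[CH:2]>>CC(C)(C)C[C:4]1=[CH:2][CH2:5][N:8](C)[CH2:1]1`, and the dimethoxymethyl reaction carries the same labels on the same atoms. Two new bonds form, C5-C2 and C1-C4, and they close a ring of five atoms that holds C1, C2, C4, C5 and N8. C5-N8 drops to a single bond, and C2-C4 drops from a triple to a double bond.

Where does the change sit? C4 carries a methylene, and that methylene carries the varied group. The group therefore stands on none of the reacting atoms: one carbon lies between it and C4, an atom that gains a bond. Two questions open here. Does a group placed there reach the barrier at all? And if it does, does anything at the reacting atoms differ between the two members?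

The barrier comes up for checking now, and its terms need fixing: unless something else is named, barriers are counted from the separated molecules and given in electronic energy, in the gas phase, at ωB97M-V/def2-TZVP//B3LYP-D3(BJ)/def2-SVP. On that footing, going from the dimethoxymethyl member to the tert-butyl member raises the barrier in electronic energy above the separated molecules at ωB97M-V/def2-TZVP//B3LYP-D3(BJ)/def2-SVP in the gas phase by 1.6 kcal/mol, from -0.8 kcal/mol to 0.8 kcal/mol.

A single difference in energy says nothing about the bonds, and each member's transition state has to be inspected on its own. For this, the charges are IAO charges and the bond orders are of Wiberg's kind, in the IAO basis, at B3LYP-D3(BJ)/def2-SVP. The bond to ask about is C1-C4, which closes on the carbon next to the methylene, and then C5-C2 at the other end of the alkyne. Has either of them come further than its partner bond in the tert-butyl member? At the transition state of the tert-butyl member, C5-C2 and C1-C4 are about equally far along. And in the dimethoxymethyl member? At the transition state of the dimethoxymethyl member, C5-C2 and C1-C4 are about equally far along.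

Where on the path do the two transition states stand? The transition state is early in both members.

That leaves the member-to-member comparison, atom by atom: how much has each new bond changed, and what charge do the four reacting carbons hold? The two members are about the same in the share of its change in bond order that C5-C2 has made, the share of its change in bond order that C1-C4 has made, the charge on C5, the charge on C1, the charge on C2 and the charge on C4, all at the transition state.

What about the end of the step, with the new ring made in each member? The reaction energy in electronic energy between the separate, relaxed molecules of the two sides at ωB97M-V/def2-TZVP//B3LYP-D3(BJ)/def2-SVP in the gas phase for the tert-butyl member, -84.7 kcal/mol, is higher than that for the dimethoxymethyl member, -87.3 kcal/mol.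

One check remains for a sceptic, the pair of barriers taken from the energies that belong to the geometries themselves. The barrier in electronic energy above the separated molecules at B3LYP-D3(BJ)/def2-SVP in the gas phase for the tert-butyl member, -1.6 kcal/mol, is higher than that for the dimethoxymethyl member, -4.2 kcal/mol.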